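A forecaster saw the structures, the bonds that change, the level and the medium, and no number of the calculation. The reaction, with the substrate and the fluorobenzyl bromide on the left, is `Clc1ccc(C#C[C@@H]2[C@H](C2)[C:6](=O)[O-:2])cc1.[CH2:4]([Br:8])c1ccc(F)cc1>>c1(ccc([CH2:4][O:2][C:6]([C@H]2C[C@@H]2C#Cc2ccc(Cl)cc2)=O)cc1)F.[Br-:8]`. The drawing shows a halide displacement at carbon by a carboxylate. In the substrate, O2 is an oxygen of the carboxylate group on C6, and C6 stands on a cyclopropane ring of three carbons. That ring also carries an alkyne that ends in a chlorinated benzene ring. In the fluorobenzyl bromide, C4 is a methylene carbon between a fluorinated benzene ring and Br8. As drawn, O2-C4 forms and C4-Br8 breaks.

The forecaster pictured a backside attack of O2 at C4, and it judged the remote cyclopropane and alkynyl arm to matter only slightly. The forecaster reasoned that the bare carboxylate would be a much stronger nucleophile than bromide is a leaving group, so the step should be clearly exothermic. The forecaster thought the charged oxygens would sit against polarised benzylic and aryl hydrogens when the partners lie together, and that part of this binding would have to be given up. The delocalised charge was thought to make a weaker nucleophile than a simple alkoxide, so a real barrier should remain. The forecaster expected the benzylic position to bring that barrier down, since the ring should conjugate with the orbital developing at C4. Bromide should also be a good leaving group, and the para fluorine should have little net effect. The free energy correction should be small. For the geometry, the forecaster reasoned that an exothermic step should have a somewhat early transition state. That would leave O2-C4 long and C4-Br8 stretched, and the benzylic carbon should tolerate such a loose geometry.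

Behind both energies and geometries stands the neural network potential OrbMol v2. Gas-phase free energy (298 K and 1 atm, low modes after Grimme) is meant, measured from the two partners' complex, except where stated. The step has a 12.9 kcal/mol barrier; the blind forecast of 13.0 kcal/mol for the barrier turned out 0.1 kcal/mol too high. The path began from a single starting conformer.

Next come the charges and bonds of the saddle point. Wiberg bond orders and charges were computed with GFN2-xTB. Between the two partners, the substrate has given up charge at the transition state, and the fluorobenzyl bromide has taken up charge at the transition state. The two drawn bonds appear there with a bond order of 0.28 for O2-C4 in the transition state and a bond order of 0.51 for C4-Br8. Inside the carboxylate group, the same structure has a bond order of 1.40 for C6-O2.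

The lengths complete the picture. The bromide side has C4-Br8 at 1.98 Å at the reactant end of the path, and the saddle point has C4-Br8 of length 2.45 Å at the saddle point. The forecast of 2.37 Å for C4-Br8 turned out 0.08 Å too short. The product has O2-C4 measuring 1.46 Å in the path's last minimum, and the saddle point has O2-C4 measuring 2.09 Å at the transition state. The guess of 2.05 Å for O2-C4 ended up 0.04 Å too short. The potential was trained to match ωB97M-V/def2-TZVPD.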